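`N#Cc1cccc([N:7]=[N+:1]=[N-:8])c1.N#CC[CH:3]=[CH2:4]`

The ring of reacting atoms at the saddle point has five members, N7, N1, N8, C3 and C4, and they belong to the step `N#Cc1cccc([N:7]=[N+:1]=[N-:8])c1.N#CC[CH:3]=[CH2:4]>>N#CC[C@@H:3]1[N:8]=[N:1][N:7](c2cccc(C#N)c2)[CH2:4]1`. The step drawn here, read from left to right, is a 1,3-dipolar cycloaddition of an azide to an alkene.

The azide brings a chain of three nitrogen atoms: N7 carries the benzene ring with its cyano group, N1 stands in the middle, and N8 is the free end. The alkene brings C3, which carries the cyanomethyl group, and C4, the methylene end. Two bonds form, N7-C4 and N8-C3. In the drawn product, C4-C3 drops to a single bond, and so does N7-N1. Both cyano groups are drawn alike on the two sides.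

The saddle point and the minima on both sides were optimised at B3LYP-D3(BJ)/def2-SVP, and every other level in this account is a single point on those geometries. The level is B3LYP-D3(BJ)/def2-SVP in the gas phase, the energies are given in electronic energy and a barrier is counted from the separated molecules, unless something else is named. How high is the barrier to closing this ring? What does each other level do to that number, and what becomes of the reaction energy?

The shifts come first, beginning with the dispersion term: at B3LYP-D3(BJ)/def2-SVP, in electronic energy, the D3(BJ) dispersion term lowers the barrier, counted from the separated molecules, by 8.3 kcal/mol. Next comes a change of basis set alone: in electronic energy in the gas phase, the change from B3LYP-D3(BJ)/def2-SVP to B3LYP-D3(BJ)/6-31G(d)//B3LYP-D3(BJ)/def2-SVP lowers the barrier, counted from the separated molecules, by 2.0 kcal/mol. Then comes a change of functional on the original basis set: in electronic energy in the gas phase, the change from B3LYP-D3(BJ)/def2-SVP to PBE0-D3(BJ)/def2-SVP//B3LYP-D3(BJ)/def2-SVP moves the barrier, counted from the separated molecules, by 0.0 kcal/mol: the two values count as about the same. The next change touches both functional and basis set: in electronic energy in the gas phase, the change from B3LYP-D3(BJ)/def2-SVP to PBE0-D3(BJ)/def2-TZVP//B3LYP-D3(BJ)/def2-SVP raises the barrier, counted from the separated molecules, by 3.1 kcal/mol. The final change also touches both: in electronic energy in the gas phase, the change from B3LYP-D3(BJ)/def2-SVP to M06-2X/def2-TZVP//B3LYP-D3(BJ)/def2-SVP raises the barrier, counted from the separated molecules, by 8.6 kcal/mol.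

Now the barriers themselves, in the same sequence. For the geometry's own level, the calculation gives an 11.5 kcal/mol barrier at B3LYP-D3(BJ)/def2-SVP in the gas phase, in electronic energy, above the separated molecules. The dispersion-free level carries a 19.8 kcal/mol barrier at B3LYP/def2-SVP//B3LYP-D3(BJ)/def2-SVP in the gas phase, in electronic energy, above the separated molecules. The change of basis set brings a 9.5 kcal/mol barrier at B3LYP-D3(BJ)/6-31G(d)//B3LYP-D3(BJ)/def2-SVP in the gas phase, in electronic energy, above the separated molecules. The change of functional brings an 11.5 kcal/mol barrier at PBE0-D3(BJ)/def2-SVP//B3LYP-D3(BJ)/def2-SVP in the gas phase, in electronic energy, above the separated molecules. The two remaining levels carry a 14.6 kcal/mol barrier at PBE0-D3(BJ)/def2-TZVP//B3LYP-D3(BJ)/def2-SVP in the gas phase, in electronic energy, above the separated molecules and a 20.1 kcal/mol barrier at M06-2X/def2-TZVP//B3LYP-D3(BJ)/def2-SVP in the gas phase, in electronic energy, above the separated molecules.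

The reaction energies remain, taken across the drawn step in that same sequence. The computed values begin with a -29.6 kcal/mol reaction energy at B3LYP-D3(BJ)/def2-SVP in the gas phase, in electronic energy, between the separate, relaxed molecules of the two sides. The next entry is a -22.8 kcal/mol reaction energy at B3LYP/def2-SVP//B3LYP-D3(BJ)/def2-SVP in the gas phase, in electronic energy, between the separate, relaxed molecules of the two sides. Then come a -31.5 kcal/mol reaction energy at B3LYP-D3(BJ)/6-31G(d)//B3LYP-D3(BJ)/def2-SVP in the gas phase, in electronic energy, between the separate, relaxed molecules of the two sides and a -37.2 kcal/mol reaction energy at PBE0-D3(BJ)/def2-SVP//B3LYP-D3(BJ)/def2-SVP in the gas phase, in electronic energy, between the separate, relaxed molecules of the two sides. The sequence closes with a -32.4 kcal/mol reaction energy at PBE0-D3(BJ)/def2-TZVP//B3LYP-D3(BJ)/def2-SVP in the gas phase, in electronic energy, between the separate, relaxed molecules of the two sides and a -28.6 kcal/mol reaction energy at M06-2X/def2-TZVP//B3LYP-D3(BJ)/def2-SVP in the gas phase, in electronic energy, between the separate, relaxed molecules of the two sides.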